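What does this ring do in this step, and how far can I trust the barrier that comes with it?

The bonds to make and break stand in the reaction itself, `O=[C:1]1CN[CH:6]=[N:4][O:8]1>>O=[C:1]1CN[CH:6]2[N:4]1[O:8]2`: N4-C1 and C6-O8 are made, and C1-O8 is broken. The class of this step gathers steps that start from one molecule, drawn from a public data set and recomputed alike, in each of which, as here, a carbon-nitrogen bond forms, a carbon-oxygen bond forms, a carbon-oxygen bond breaks and a carbon-nitrogen double bond becomes a single bond. The class takes in which changing bonds share an atom and leaves out all else in a structure; in size the members go up to 9 non-hydrogen atoms.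

The reactant `O=[C:1]1CN[CH:6]=[N:4][O:8]1` is a single six-membered ring. Going round from the carbonyl carbon C1, the ring atoms are a methylene carbon, a nitrogen bearing hydrogen, C6, N4 and O8, and O8 closes the ring back to C1. C1 carries the carbonyl oxygen outside the ring. C6 bears one hydrogen and the ring's amine nitrogen, and N4 bears no hydrogen. In the step, C6-N4 drops to a single bond.

The product `O=[C:1]1CN[CH:6]2[O:8][N:4]12` has two new rings fused at C6 and N4: a three-membered ring of C6, N4 and O8, and a five-membered ring of C1, the methylene carbon, the amine nitrogen, C6 and N4. C1 is now an amide carbonyl carbon on N4. N4 bears C1, C6 and O8. C6 bears its hydrogen, the amine nitrogen, N4 and O8. O8 now bonds to N4 and C6.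

Both barriers are electronic energies in the gas phase, counted from the minimum at the reactant end of the path, on geometries from B3LYP-D3(BJ)/def2-SVP. The barrier of this step: 63.7 kcal/mol at M06-2X/def2-TZVP; 61.9 kcal/mol at ωB97M-V/def2-TZVP; the move, -1.8 kcal/mol. The 74 steps of its class computed alike show -2.6 kcal/mol in the median for that change, eight of ten between -3.7 kcal/mol and -1.8 kcal/mol: this step lies at the upper edge of that span. For a next step computed alike expect the barrier at ωB97M-V/def2-TZVP within 1.1 kcal/mol of its barrier at M06-2X/def2-TZVP plus the class's median: of the steps counted, eight of ten or more bear that out. If nothing is added, this step's barrier at M06-2X/def2-TZVP is 1.8 kcal/mol off the one at ωB97M-V/def2-TZVP; adding the median gives 61.1 kcal/mol and leaves 0.8 kcal/mol: within the allowance. This step belongs to the 74 steps counted.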